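The forecaster saw the two drawn sides of `CN(C)C(N)[C:7](C)=[O:8].[H][H]>>CN(C)C(N)[CH:7](C)[OH:8]`, the list of changing bonds, the level and the medium, and no number from any calculation. The reactants are the ketone `C[C:7](=[O:8])C(N)N(C)C` and the hydrogen molecule `[H][H]`; the product is the alcohol `C[CH:7]([OH:8])C(N)N(C)C`. Between the drawn structures C7-Ha forms, O8-Hb forms and Hb-Ha breaks, while C7-O8 drops to a single bond. The four reacting atoms make up a ring of four at the saddle point. C7 also bears a methyl group and a carbon that holds an amino group and a dimethylamino group.

The forecaster reasoned that a hydrogen molecule offers neither lone pairs nor low empty orbitals to engage a carbonyl group. It reasoned that orbital overlap in so small a ring would be poor. The two hydrogen atoms were expected to become polarised within a tight geometry, Ha hydridic toward carbon and Hb protic toward oxygen. The forecaster concluded that the barrier would be large. The two nitrogen groups were expected to make the carbonyl carbon slightly less welcoming to a hydridic hydrogen, and the forecaster thought that they would make the oxygen a touch more basic; this premise is mistaken, since they sit on a saturated carbon and their inductive pull works the other way on both atoms. The forecaster judged that these supposed effects would largely cancel. For the geometry, the forecaster expected C7-Ha to be long at the transition state, since it thought hydride transfer to carbon would be the slower part. O8-Hb was expected to be closer to formed, since the forecaster thought oxygen would capture the proton more readily. The forecaster pictured a geometry about equally distant from reactants and product.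

The geometry comes next. The calculation gives lengths of 2.15 Å for C7-Ha and 1.08 Å for O8-Hb and 1.37 Å for Hb-Ha at the transition state. On the meaning of the next quantities: by bond order is meant the Wiberg bond order in the IAO basis, by charge the IAO charge, at B3LYP-D3(BJ)/def2-SVP on the data set's geometries. The ring at the saddle point shows a bond order of 0.19 for C7-Ha at the transition state, a bond order of 0.55 for O8-Hb and a bond order of 0.26 for Hb-Ha. The carbonyl bond there has a bond order of 1.31 for C7-O8. On how far each bond has changed: C7-Ha has made 21% of its change in bond order, and O8-Hb has made 63% of its change in bond order. For the bond of the hydrogen molecule, Hb-Ha has made 74% of its change in bond order. Over the ring, the three forming and breaking bonds have made 53% of their change in bond order on average. The charges speak to the polarisation of the two hydrogen atoms: the calculation gives Ha with a charge of -0.51 e and Hb with a charge of 0.30 e. The carbonyl atoms appear as O8 with a charge of -0.46 e and C7 with a charge of 0.40 e.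

The question of height remains. On the convention: what follows is electronic energy at B3LYP-D3/TZVP in the gas phase wherever nothing else is named, with each barrier counted from the separate reactants, each as the data set optimised it on its own. The RGD1 data set gives the energies, at B3LYP-D3/TZVP; ours, on the set's geometries, are the bond orders and charges, at B3LYP-D3(BJ)/def2-SVP; the set assigned the saddle point to this reaction with a trained classifier, and it reports no path followed from it at a DFT level. For the addition the calculation gives a 75.9 kcal/mol barrier in electronic energy at B3LYP-D3/TZVP in the gas phase (above the separate reactants, each as the data set optimised it on its own). The two sides are separated by a -16.9 kcal/mol reaction energy in electronic energy at B3LYP-D3/TZVP in the gas phase (between the molecules of the two sides, each as the data set optimised it on its own). For the way back the calculation gives a reverse barrier of 92.8 kcal/mol in electronic energy at B3LYP-D3/TZVP in the gas phase (above the product as the data set optimised it on its own).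

The verdicts follow item by item. On the barrier: the blind forecast of 76.0 kcal/mol for the barrier in electronic energy at B3LYP-D3/TZVP in the gas phase (above the separate reactants, each as the data set optimised it on its own) came out 0.1 kcal/mol too high, which counts as a hit. On the carbon-hydrogen distance: the blind forecast of 1.55 Å for C7-Ha at the transition state came out 0.60 Å too short. On the oxygen-hydrogen distance: the forecast of 1.30 Å for O8-Hb came out 0.22 Å too long. On the position of the saddle point: the blind forecast that the transition state would be central holds: this is a central transition state.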